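A: In `COC(OC)[C:9]([CH:3]=[CH2:1])=[N+:5]=[N-:8]>>COC(OC)[C:9]1=[CH:3][CH2:1][N:8]=[N:5]1`, C9 carries the diazo nitrogens N5 and N8, a vinyl group ending in C1, and a dimethoxymethyl group.

B: And the two chain ends?

A: C1 is the methylene end of the vinyl group and N8 is the outer nitrogen. C1-N8 forms. C3-C9 rises to a double bond, and C1-C3 and N5-C9 each drop to a single bond. The drawn product has a ring of five atoms: C1, C3, C9, N5 and N8, with the dimethoxymethyl group still on C9.

B: What do we call the step?

A: As drawn, from left to right, this step is a 1,5-electrocyclisation of a vinyldiazo compound to a 3H-pyrazole.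

B: Where do the geometries come from?

A: The saddle point and the minima on both sides were optimised at B3LYP-D3(BJ)/def2-SVP. Each other level is a single point on those structures.

B: Two questions, then. How high is the barrier, and how far does its value differ from level to level?

A: What follows is electronic energy at B3LYP-D3(BJ)/def2-SVP in the gas phase wherever nothing else is named, with each barrier counted from the reactant at its lowest located minimum. The step has a barrier in electronic energy above the reactant at its lowest located minimum at B3LYP-D3(BJ)/def2-SVP in the gas phase that comes to 24.9 kcal/mol. Between its two ends lies a -7.1 kcal/mol reaction energy in electronic energy between the separate, relaxed molecules of the two sides at B3LYP-D3(BJ)/def2-SVP in the gas phase.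

B: What does B3LYP/6-31G(d) give?

A: Here the step has a barrier in electronic energy above the reactant at its lowest located minimum at B3LYP/6-31G(d)//B3LYP-D3(BJ)/def2-SVP in the gas phase that comes to 23.5 kcal/mol. Its two ends show a -10.9 kcal/mol reaction energy in electronic energy between the separate, relaxed molecules of the two sides at B3LYP/6-31G(d)//B3LYP-D3(BJ)/def2-SVP in the gas phase. Set against B3LYP-D3(BJ)/def2-SVP, B3LYP/6-31G(d)//B3LYP-D3(BJ)/def2-SVP lowers the barrier, counted from the reactant at its lowest located minimum, by 1.4 kcal/mol, both in electronic energy in the gas phase.

B: And B3LYP-D3(BJ)/def2-TZVP, with the basis set changed?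

A: That single point brings a barrier in electronic energy above the reactant at its lowest located minimum at B3LYP-D3(BJ)/def2-TZVP//B3LYP-D3(BJ)/def2-SVP in the gas phase that comes to 24.6 kcal/mol. For the whole step it brings a -7.2 kcal/mol reaction energy in electronic energy between the separate, relaxed molecules of the two sides at B3LYP-D3(BJ)/def2-TZVP//B3LYP-D3(BJ)/def2-SVP in the gas phase. Set against B3LYP-D3(BJ)/def2-SVP, B3LYP-D3(BJ)/def2-TZVP//B3LYP-D3(BJ)/def2-SVP moves the barrier, counted from the reactant at its lowest located minimum, by 0.2 kcal/mol, which counts as about the same, both in electronic energy in the gas phase.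

B: And with another functional, PBE0-D3(BJ)/def2-SVP?

A: The saddle point stands at a barrier in electronic energy above the reactant at its lowest located minimum at PBE0-D3(BJ)/def2-SVP//B3LYP-D3(BJ)/def2-SVP in the gas phase that comes to 24.8 kcal/mol. The ends give a -11.8 kcal/mol reaction energy in electronic energy between the separate, relaxed molecules of the two sides at PBE0-D3(BJ)/def2-SVP//B3LYP-D3(BJ)/def2-SVP in the gas phase. Set against B3LYP-D3(BJ)/def2-SVP, PBE0-D3(BJ)/def2-SVP//B3LYP-D3(BJ)/def2-SVP moves the barrier, counted from the reactant at its lowest located minimum, by 0.0 kcal/mol, which counts as about the same, both in electronic energy in the gas phase.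

B: With PBE0-D3(BJ)/def2-TZVP?

A: We read a barrier in electronic energy above the reactant at its lowest located minimum at PBE0-D3(BJ)/def2-TZVP//B3LYP-D3(BJ)/def2-SVP in the gas phase that comes to 24.0 kcal/mol. Beside it stands a -13.0 kcal/mol reaction energy in electronic energy between the separate, relaxed molecules of the two sides at PBE0-D3(BJ)/def2-TZVP//B3LYP-D3(BJ)/def2-SVP in the gas phase. Set against B3LYP-D3(BJ)/def2-SVP, PBE0-D3(BJ)/def2-TZVP//B3LYP-D3(BJ)/def2-SVP moves the barrier, counted from the reactant at its lowest located minimum, by 0.8 kcal/mol, which counts as about the same, both in electronic energy in the gas phase.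

B: And ωB97X-D/def2-SVP?

A: This single point has a barrier in electronic energy above the reactant at its lowest located minimum at ωB97X-D/def2-SVP//B3LYP-D3(BJ)/def2-SVP in the gas phase that comes to 26.6 kcal/mol. For the two ends it has a -12.4 kcal/mol reaction energy in electronic energy between the separate, relaxed molecules of the two sides at ωB97X-D/def2-SVP//B3LYP-D3(BJ)/def2-SVP in the gas phase. Set against B3LYP-D3(BJ)/def2-SVP, ωB97X-D/def2-SVP//B3LYP-D3(BJ)/def2-SVP raises the barrier, counted from the reactant at its lowest located minimum, by 1.7 kcal/mol, both in electronic energy in the gas phase.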